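The question is which bonds change in `FC(F)(F)[C:4]1=[CH:3][C@H:9]([SiH3:6])[CH:5]=[CH:1]1>>FC(F)(F)[C:4]1=[CH:1][C@@H:5]([SiH3:6])[CH:9]=[CH:3]1` and how high the barrier of this step is. The bonds to be made and broken are these: Si6-C5 forms and Si6-C9 breaks. Four further ring bonds change their order: C9-C3 rises to a double bond, C1-C4 rises to a double bond, C5-C1 drops to a single bond and C4-C3 drops to a single bond. To see how these six changes connect, walk round the ring of the reactant `FC(F)(F)[C:4]1=[CH:3][C@H:9]([SiH3:6])[CH:5]=[CH:1]1`. It has five carbon atoms, in the order C4, C3, C9, C5, C1, and C1 is bonded back to C4. C4 bears the trifluoromethyl group and is double-bonded to C3, C5 is double-bonded to C1, and C1 and C4 are joined by a single bond, so the ring is a cyclopentadiene. C9 is the one saturated ring carbon: it carries a hydrogen and the silyl group, whose silicon is Si6. C5 is the ring neighbour of C9, so the silyl group passes to the adjacent carbon, and the ring bond between these two carbons stays single on both sides. In the product `FC(F)(F)[C:4]1=[CH:1][C@@H:5]([SiH3:6])[CH:9]=[CH:3]1`, C5 is the saturated ring carbon and carries the silyl group, C4 is double-bonded to C1, and C9 is double-bonded to C3. Each of C1, C3, C5 and C9 keeps its own hydrogen, and the trifluoromethyl group stays on C4. The five-membered ring also stays intact: no ring bond is lost. Written without labels, the two structures differ solely in the mark at the stereocentre, so reactant and product are mirror images of each other.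

Each number in a solvent rests on single points at the gas-phase geometries, in electronic energy at B3LYP-D3(BJ)/def2-SVP, and is set against the gas phase; the barrier is counted from the minimum at the reactant end of the path; up to 0.5 kcal/mol counts as about the same. For the passage of Si6 from C9 to C5, the calculation gives a barrier of 13.8 kcal/mol in the gas phase. With the conductor-like model, acetonitrile lowers the barrier by 0.5 kcal/mol; toluene lowers it by 0.3 kcal/mol: both count as about the same as in the gas phase. With SMD, acetonitrile lowers the barrier by 0.5 kcal/mol; toluene lowers it by 0.2 kcal/mol: both count as about the same as in the gas phase. The conductor-like model and SMD lie within 0.5 kcal/mol of each other in the barrier, for each solvent. Charges are IAO charges. The labelled atoms, as drawn, are the ring carbons C1, C3, C4, C5 and C9 and the silicon Si6: at them Si6-C5 forms, Si6-C9 breaks, C9-C3 rises to a double bond, C1-C4 rises to a double bond, C5-C1 drops to a single bond and C4-C3 drops to a single bond. Signs aside, the labelled atoms bear about as much charge at the transition state as at the reactant end of the path. In every 100 steps computed alike whose labelled atoms bear about as much charge, signs aside, at the transition state, acetonitrile in the conductor-like model lowers the barrier in 48, raises it in 17 and leaves it about the same in 35: this step belongs to the 35 with about the same barrier; in SMD acetonitrile leaves this step's barrier about the same.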